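`C[Si](C)(C)[C@H:5]1[C:7](=O)[CH:1]=[C:6]1c1ncco1>>C[Si](C)(C)/[CH:5]=[C:6](\c1ncco1)[CH:1]=[C:7]=O`

`CC(C)[C:6]1=[CH:1][C:7](=O)[C@@H:5]1[Si](C)(C)C>>CC(C)/[C:6]([CH:1]=[C:7]=O)=[CH:5]\[Si](C)(C)C`

As drawn, from left to right, either reaction is an electrocyclic ring opening of a cyclobutenone to a vinylketene.

Same in both: a four-membered ring of C5, C7, C1 and C6, with the ketone carbonyl on C7, a ring double bond C1-C6, one hydrogen on C1, and a trimethylsilyl group plus one hydrogen on C5. One bond breaks, C7-C5, the ring single bond between the carbonyl carbon and the silyl-bearing carbon, and that opens the ring. No other bond breaks or forms. C7-C1 rises to a double bond, C6-C5 rises to a double bond, and C1-C6 drops to a single bond.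

The one change is the group on C6. The oxazol-2-yl member has an oxazole ring there, five-membered, joined through the ring carbon between its oxygen and its nitrogen. The isopropyl member has an isopropyl group, joined through its central carbon. C6 is neither end of the breaking bond: it sits next to C5, and C1-C6 and C6-C5 both meet at it.

Each product is an open-chain vinylketene. The ketene unit runs C1, C7, oxygen; C1 hangs on C6, which keeps the changed group, and C5 carries the trimethylsilyl group.

Gaps of 1.0 kcal/mol or less are left uncalled; all barriers here are electronic energies in the gas phase; the geometries come from B3LYP-D3(BJ)/def2-SVP for both levels; the zero of both barriers is the reactant at its lowest located minimum.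

The barriers at M06-2X/def2-TZVP are 27.2 kcal/mol for the oxazol-2-yl member and 28.4 kcal/mol for the isopropyl member; the oxazol-2-yl member's is the lower by 1.2 kcal/mol.

At ωB97M-V/def2-TZVP the barrier is 27.9 kcal/mol for the oxazol-2-yl member and 28.9 kcal/mol for the isopropyl member, a gap of 1.0 kcal/mol: too close to call.

Set against M06-2X/def2-TZVP, ωB97M-V/def2-TZVP moves the oxazol-2-yl member's barrier by +0.7 kcal/mol and the isopropyl member's by +0.5 kcal/mol; the gap between the two, counted as the isopropyl member's barrier less the oxazol-2-yl member's, changes from +1.2 kcal/mol to +1.0 kcal/mol, by 0.2 kcal/mol.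

Across 350 counted pairs of 307 reactions in this class, a single barrier moves by a median of 0.8 kcal/mol, the gap of a pair by a median of 0.2 kcal/mol, signs left aside; eight of ten gaps keep within 0.4 kcal/mol; counted over the 223 pairs whose gap is called at M06-2X/def2-TZVP: the same order at ωB97M-V/def2-TZVP in 205, the other order in none, too close to call in 18; this pair is one of those counted.

With a further pair of the class in view, the gap at ωB97M-V/def2-TZVP is estimated as the gap at M06-2X/def2-TZVP, plus or minus 0.4 kcal/mol in eight cases of ten; the barriers themselves move at least twice as far: 0.8 kcal/mol in the median against 0.2 kcal/mol; how true either level is lies outside these numbers.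

Here the gap moves by 0.2 kcal/mol and so lies within the 0.4 kcal/mol that eight of ten keep; and the order that is called at M06-2X/def2-TZVP cannot be called at ωB97M-V/def2-TZVP.

How often such an estimate holds was counted on some computed cases of the class; for further cases it may hold less often.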